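Trust only what is drawn, and start there: `[CH2:3]=[O+:7][O-:1].[OH2:2]>>[CH2:3]([O:7][OH:1])[OH:2]`. On the left, C3 is a methylene end, tied by a double bond to O7. O7 bears a positive formal charge and is joined to O1, a terminal oxygen with a negative formal charge. So C3 and O1 sit at the two ends of a chain of three heavy atoms, with O7 in the middle. The other molecule is plain water: O2 carries H2 and a second hydrogen. On the right, C3 holds O2 and O7 by single bonds, O7 is joined to O1, and O1 carries the former H2. O2 keeps its second hydrogen, and both formal charges are gone.

As drawn, from left to right, this step is a gas-phase addition of the O-H bond of a single water or alcohol molecule across a carbonyl oxide.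

Count the changes in the drawing. Two bonds form, C3-O2 and O1-H2, and one breaks, O2-H2. C3-O7 drops to a single bond. H2 thus passes from O2 to O1, and O2 ends up on C3. A drawing of the two ends leaves the way between them open, and that way is what a sceptic has to check.

What follows is electronic energy at B3LYP-D3(BJ)/def2-SVP in the gas phase wherever nothing else is named, with each barrier counted from the complex of the two partners. Bond orders are Wiberg bond orders in the IAO basis and charges are IAO charges.

How far does H2 stand from O1 and from O2, and how far does O2 stand from C3? At 2% of the stretch of the path in which the bonds change the electronic energy at B3LYP-D3(BJ)/def2-SVP in the gas phase is 3.3 kcal/mol above the complex of the two partners, with C3-O2 at 2.33 Å (bond order 0.14), O1-H2 at 1.76 Å (0.12), O2-H2 at 1.00 Å (0.76).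

How high is the pass that H2 and O2 have to cross? The calculation gives a 5.5 kcal/mol barrier in electronic energy above the complex of the two partners at B3LYP-D3(BJ)/def2-SVP in the gas phase. Beside it stands a 4.1 kcal/mol barrier in electronic energy above the complex of the two partners at ωB97M-V/def2-TZVP//B3LYP-D3(BJ)/def2-SVP in the gas phase.

Where on the path does that pass lie? The transition state lies at 31% of the stretch of the path in which the bonds change. Judged by how far the bond changes have come, the transition state is early.

Do O1-H2 and O2-H2 change one after the other, or as a pair? Along the path O1-H2 and O2-H2 change together. In numbers, O1-H2 reaches half of its change at 46% of the stretch of the path in which the bonds change, and O2-H2 reaches half of its change at 46% of that stretch.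

At what point has C3-O2 reached the middle of its change? C3-O2 reaches half of its change at 43% of that stretch. The path runs in one stage.

And H2 at the next point worth checking: does O1 hold it now, or O2? At 73% of the stretch of the path in which the bonds change the electronic energy at B3LYP-D3(BJ)/def2-SVP in the gas phase is 23.1 kcal/mol below the complex of the two partners, with C3-O2 at 1.64 Å (bond order 0.84), O1-H2 at 0.99 Å (0.73), O2-H2 at 1.62 Å (0.14). At 73% of that stretch the path is not yet at its end: the energy there lies 16.5 kcal/mol above the minimum at the product end of the path. The calculation gives a reaction energy of -39.6 kcal/mol in electronic energy between the minima at the two ends of the path at B3LYP-D3(BJ)/def2-SVP in the gas phase.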